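`CCOC(=O)[C:6]1=[CH:9][O:3][C:5]1(C)C`

O3-C5 is the one bond that has to break in `CCOC(=O)[C:6]1=[CH:9][O:3][C:5]1(C)C>>CCOC(=O)[C:6]([CH:9]=[O:3])=[C:5](C)C`, and the step forms a bond between no atoms that were apart. The ring of the drawn reactant has four members. Walking round it, we pass C6, C9, O3 and C5, and we find the double bond between C6 and C9. Once the ring is open, we have to redraw what remains: C9-C6 drops to a single bond, O3-C9 rises to a double bond, and C6-C5 rises to a double bond. As drawn, from left to right, this step is a four-electron ring opening of a 2H-oxete.

Now we look at the neighbours. C5 carries two methyl groups, C6 carries the ester group, and C9 carries a single hydrogen. That gives us some questions for the board. How long is O3-C5 at the saddle point? Have the bonds we redrew moved along with the break? What happens to the charge at the two ends of the breaking bond? And where does the saddle point lie between the ring and the open chain? We take these one at a time.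

Before we turn to bond orders, we fix our terms: by bond order is meant the Wiberg bond order in the IAO basis, by charge the IAO charge, at B3LYP-D3(BJ)/def2-SVP. We start with the distance. The optimised structures have O3-C5 at 1.51 Å at the reactant end of the path and O3-C5 at 2.12 Å at the transition state. How much of that bond is left there? The saddle point carries an O3-C5 bond order of 0.37, and O3-C5 has made 61% of its change in bond order. Next come the bonds round the ring, where the calculation finds an O3-C9 bond order of 1.48, a C6-C5 bond order of 1.13 and a C9-C6 bond order of 1.38.

Now for the two ends of the breaking bond. At the oxygen end, the calculation has a charge of -0.36 e on O3 at the reactant end of the path beside a charge of -0.45 e on O3 at the transition state. At the carbon end, we have a charge of 0.26 e on C5 at the reactant end of the path beside a charge of 0.31 e on C5 at the transition state.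

Where between ring and open chain does this structure lie? The saddle point is late, and the path runs in one stage.

That leaves us the energies. Unless something else is named, an energy here is an electronic energy with zero-point energy at ωB97X-D/def2-TZVP on geometries from B3LYP-D3(BJ)/def2-SVP in the gas phase, and a barrier is counted from the reactant at its lowest located minimum. Opening the ring costs a 22.1 kcal/mol barrier in electronic energy with zero-point energy above the reactant at its lowest located minimum at ωB97X-D/def2-TZVP//B3LYP-D3(BJ)/def2-SVP in the gas phase. And where does the step end? We finish with a reaction energy of -15.3 kcal/mol in electronic energy with zero-point energy between the separate, relaxed molecules of the two sides at ωB97X-D/def2-TZVP//B3LYP-D3(BJ)/def2-SVP in the gas phase.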